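I begin with what sits on the reacting atoms. In `C=CC[N:2]=[N+:6]=[N-:9]` the three nitrogens run N2, N6, N9 in a chain. N2 carries the allyl group through a methylene carbon, and N9 stands at the free end and carries nothing. In `[CH:3]#[C:8]CCOC` the triple bond joins C8 and C3. C3 carries one hydrogen. C8 carries a chain of two methylene carbons that ends in a methoxy group.

I write the step out in full: `C=CC[N:2]=[N+:6]=[N-:9].COCC[C:8]#[CH:3]>>C=CC[n:2]1[n:6][n:9][cH:3][c:8]1CCOC`. Two bonds form, N2-C8 and N9-C3. At the transition state the reacting atoms N2, N6, N9, C3 and C8 form a ring of five atoms. In the product N2 is joined to C8, so the group on N2 and the chain on C8 end up on neighbouring ring atoms.

All four members share that much. The alkyne stays the same each time, and the same two bonds form. The group on N2 varies: allyl as drawn above, ethyl in `CCN=[N+]=[N-]`, methyl in `CN=[N+]=[N-]`, methoxymethyl in `COCN=[N+]=[N-]`. That group is bonded directly to a reacting atom.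

I sort the members by what stands on the carbon attached to N2. In the allyl and ethyl members that carbon is a methylene with a further carbon on it. In the methoxymethyl member it is a methylene with an oxygen on it. In the methyl member it carries hydrogens alone.

Two things are open. How high is the barrier in each member? And which other quantity changes from member to member along with it?

I need the convention for energies now: unless something else is named, barriers are counted from the complex of the two partners and given in electronic energy, in the gas phase, at ωB97M-V/def2-TZVP//B3LYP-D3(BJ)/def2-SVP. The calculation gives a barrier of 23.0 kcal/mol in electronic energy above the complex of the two partners at ωB97M-V/def2-TZVP//B3LYP-D3(BJ)/def2-SVP in the gas phase for the allyl member. Beside it stands a barrier of 24.0 kcal/mol in electronic energy above the complex of the two partners at ωB97M-V/def2-TZVP//B3LYP-D3(BJ)/def2-SVP in the gas phase for the ethyl member. I set the remaining two side by side: the barrier in electronic energy above the complex of the two partners at ωB97M-V/def2-TZVP//B3LYP-D3(BJ)/def2-SVP in the gas phase for the methyl member, 24.3 kcal/mol, and that for the methoxymethyl member, 25.0 kcal/mol, are about the same. The barriers span a range of 2.0 kcal/mol between the lowest and the highest value of the barrier in electronic energy above the complex of the two partners at ωB97M-V/def2-TZVP//B3LYP-D3(BJ)/def2-SVP in the gas phase in the series.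

I take one quantity at a time. Does the reaction energy change from member to member along with the barrier? In rising order of the reaction energy in electronic energy between the minima at the two ends of the path at ωB97M-V/def2-TZVP//B3LYP-D3(BJ)/def2-SVP in the gas phase: the methyl member, -73.3 kcal/mol; the allyl member, -70.6 kcal/mol, and the ethyl member, -70.2 kcal/mol, about the same; the methoxymethyl member, -66.0 kcal/mol.

The next question concerns the bonds, and it needs a second convention: the charges are IAO charges and the bond orders are of Wiberg's kind, in the IAO basis, at B3LYP-D3(BJ)/def2-SVP. How far have N2-C8 and N9-C3 come at the transition state? The transition state is early in all four members. I look at each member in turn. N2-C8 has made 21% of its change in bond order at the transition state of the allyl member, and N9-C3 has made 24% of its change in bond order. At the transition state of the allyl member, N9-C3 and N2-C8 are about equally far along. At the transition state of the ethyl member, N9-C3 and N2-C8 are about equally far along. N9-C3 and N2-C8 are about equally far along at the transition state of the methyl member. For the methoxymethyl member I read the two bonds separately: N2-C8 has made 21% of its change in bond order at the transition state of the methoxymethyl member, and N9-C3 has made 25% of its change in bond order.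

One length remains to check, the contact between N9 and C3. The optimised structures show an N9-C3 distance of 2.14 Å at the transition state of the allyl member and an N9-C3 distance of 2.12 Å at the transition state of the ethyl member. The remaining two show an N9-C3 distance of 2.13 Å at the transition state of the methyl member and an N9-C3 distance of 2.11 Å at the transition state of the methoxymethyl member.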